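How far can the median of a class stand in for one of its members? Let us try it on the case we have on the board.

We start from `[H]/[N:2]=[C:6](/C)[C:5](=[O:9])[NH:3]O` and end at `C[C:6]([NH:2][NH:3]O)=[C:5]=[O:9]`. Reading the reactant as drawn, C6 carries a methyl group and a double bond to N2, and it is joined to C5. C5 is double-bonded to O9 and single-bonded to N3, and N3 bears a hydroxyl group. In the product N3 has left C5 and now sits on N2. So N3-N2 forms and N3-C5 breaks. Around that shift the drawing changes as well. C6-N2 drops to a single bond, and C5-C6 rises to a double bond, which leaves C5 doubly bonded on both sides. Four of the five labelled atoms, N2, C6, C5 and N3, make up the ring at the transition state, and O9 stays outside it.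

What do the members share?

The members of the class share this much: N3-N2 forms, N3-C5 breaks, and C5-C6 and C5-O9 and C6-N2 change their bond order, from one reactant molecule, in the RGD1 data set, computed anew at B3LYP-D3(BJ)/def2-SVP. Nothing else is shared by rule. The numbers of the class are counted over 43 of the reactions of this class from the RGD1 data set that we have computed anew, each with a path of our own that joins its two ends.

Before we write down an energy we fix the convention: what follows is electronic energy at ωB97M-V/def2-TZVP on geometries from B3LYP-D3(BJ)/def2-SVP in the gas phase wherever nothing else is named, with each barrier counted from the minimum at the reactant end of the path. With that settled, the anchor we can lean on is a median barrier of the class of 86.4 kcal/mol in electronic energy above the minimum at the reactant end of the path. Beside it we note a median reaction energy of the class of 54.1 kcal/mol in electronic energy.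

What does the card say for our molecule when our molecule is taken out of the count? Here the class card's estimate of 86.5 kcal/mol for the barrier in electronic energy above the minimum at the reactant end of the path at ωB97M-V/def2-TZVP//B3LYP-D3(BJ)/def2-SVP in the gas phase, made without this reaction, came out 5.6 kcal/mol too high. How good is such an estimate across the reactions counted? Testing the card on itself yields a mean absolute error of 9.7 kcal/mol for the card's own estimate of the barrier in electronic energy (the median of the other members), each member left out in turn.

Now to the molecule's own energies. For this migration of N3 the calculation finds a barrier of 80.9 kcal/mol in electronic energy above the minimum at the reactant end of the path at ωB97M-V/def2-TZVP//B3LYP-D3(BJ)/def2-SVP in the gas phase. From end to end the path has a reaction energy of 41.3 kcal/mol in electronic energy between the minima at the two ends of the path at ωB97M-V/def2-TZVP//B3LYP-D3(BJ)/def2-SVP in the gas phase.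

The lengths remain. Where do the two changing bonds stand at the saddle points of the class? For the forming bond we have a median N3-N2 length of 1.81 Å at the transition states of the class and a 90th-percentile N3-N2 length of 1.94 Å. For the breaking bond the spread runs from a 10th-percentile N3-C5 length of 1.55 Å to a 90th-percentile N3-C5 length of 1.95 Å. Turning these into estimates for our case, the class card's estimate of 1.81 Å for N3-N2 at the transition state, made without this reaction, came out 0.02 Å too long, and the class card's estimate of 1.57 Å for N3-C5 at the transition state, made without this reaction, came out 0.01 Å too short. The optimised saddle point itself shows 1.79 Å for N3-N2 and 1.58 Å for N3-C5 at the transition state. Which of the two bonds has come further there? For the yardstick, bond orders are Wiberg bond orders in the IAO basis, at B3LYP-D3(BJ)/def2-SVP. By that yardstick, at the transition state, N3-C5 is less advanced than N3-N2. And where along the path does the saddle point lie? In the calculation, this is a central transition state.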